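Let us begin with what we have drawn on the board: `C=C1CCO[C@]2([C@H]([C@@](C)(O)CO)[OH:1])NC(=O)[C@@]1(NOC)NC2=O.Cn1cc[n+:7]([C:8](C)=O)c1.CC(C)C(=O)[O-:2]>>C=C1CCO[C@]2([C@H]([C@@](C)(O)CO)[O:1][C:8](C)=O)NC(=O)[C@@]1(NOC)NC2=O.CC(C)C(=O)[OH:2].Cn1cc[n:7]c1`. On the left stand three partners. The substrate carries a hydroxyl group on a side-chain carbon, with O1 as its oxygen and H1 as its hydrogen. In the acetyl methylimidazolium the acetyl carbon C8 is bonded to the ring nitrogen N7, and this ion bears a positive charge. The isobutyrate bears a negative charge, and O2 is one of its two oxygens. On the right, O1 carries the acetyl group, O2 carries the former H1, and the ring that holds N7 is neutral. Both formal charges of the left side are gone on the right. So O1-C8 forms, H1-O2 forms, C8-N7 breaks and O1-H1 breaks.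

The step is an acyl transfer from an acyl imidazolium ion to an alcohol, with a carboxylate taking the proton.

What can we reason from these drawings alone? The forecaster was given the drawings, the bonds that change, the method and what was asked, but no number. The forecaster expected the partners to lie as a tightly bound ion pair. It reasoned that this binding would raise the barrier. It also reasoned that the charges should stay close together and, mistakenly, that the carboxylate should become a stronger base as O1 bonds to C8 (that bonding instead makes the alcohol a stronger acid). It guessed a value for the barrier from these points. The forecaster judged that a neutral imidazole should depart easily, and it expected any tetrahedral adduct to be very shallow or absent. The forecaster assumed that a highly activated acyl carbon would leave C8-N7 only moderately stretched at the saddle point. It expected O1-C8 to be partly formed there, at a length between a finished tetrahedral adduct and the contact distance.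

Now we turn to the calculation.

The source of both geometries and energies is the neural network potential OrbMol v2. The potential was trained to match ωB97M-V/def2-TZVPD. A small network taught on related steps at the potential's target DFT level corrected each electronic energy. For the energies, we note that barriers count from the starting minimum, in gas-phase electronic energy; in that minimum the molecules lie together as one complex.

How high is the climb? We write down a barrier that comes to 7.5 kcal/mol. The blind forecast of 12.0 kcal/mol for the barrier proved 4.5 kcal/mol too high. Next comes a -24.7 kcal/mol reaction energy, from the first minimum to the last, where the products remain together as one complex. Just one starting conformer and arrangement of the partners was followed.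

What about the proton? Wiberg bond orders stem from GFN2-xTB. For H1 on O1 we note O1-H1 measuring 1.01 Å at the reactant end. We then add O1-H1 at 1.31 Å at the saddle point and O1-H1 with a bond order of 0.28. For H1 on O2 the computation shows H1-O2 at 1.12 Å at the saddle and H1-O2 with a bond order of 0.54. Beside these we put H1-O2 at 1.01 Å at the path's end.

Now we look at the acetyl carbon and its new partner. We note O1-C8 with a bond order of 0.31 in the transition structure. How long is O1-C8? The computation shows O1-C8 measuring 1.35 Å at the product end, and beside that we put O1-C8 at 1.99 Å in the transition structure. The forecast of 1.78 Å for O1-C8 was 0.21 Å too short.

One bond remains on our list, the one that breaks. We write down C8-N7 with a bond order of 0.83. The computed structures have a C8-N7 length of 1.46 Å at the start of the path, and next to it we set C8-N7 at 1.51 Å at the transition state. The guess of 1.62 Å for C8-N7 came out 0.11 Å too long. Zero-point energy is not part of the electronic energies, while a hydrogen moves in this step. The drawing leaves out a hydrogen bond from the former H1 to N7, present at the end. A hydrogen bond that is not drawn joins a hydrogen on nitrogen of the substrate that stays on its atom to O2 at the start and at the transition state. Not drawn is a hydrogen bond at the end, from a hydroxyl hydrogen that stays on its atom to a carbonyl oxygen (two bonds from O2). The path ends with the imidazole off the carbon, and a shallow adduct in between cannot be ruled out at the reference level.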